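`Cc1ccc(N=[C:3]=[N:7]C)cc1.C[C:4](=[O:2])[OH:6]`

Which bonds change when acetic acid adds to this carbodiimide, and what barrier does the step have? The carbodiimide carbon C3 stands between N7, which bears a methyl group, and a second nitrogen, which bears a para-tolyl group. In acetic acid, C4 bears a methyl group, the carbonyl oxygen O2 and the hydroxyl oxygen O6, and O6 holds H6. As drawn, the reaction is `Cc1ccc(N=[C:3]=[N:7]C)cc1.C[C:4](=[O:2])[OH:6]>>Cc1ccc(/N=[C:3](/[NH:7]C)[O:2][C:4](C)=[O:6])cc1`.

As drawn, from left to right, this step is an addition of a carboxylic acid to a carbodiimide over a ring of six, giving the O-acylisourea.

In the carbodiimide, C3 has a double bond to each nitrogen and carries no hydrogen. C3-O2 forms, joining the carbodiimide carbon to the acid through its carbonyl oxygen. H6 passes from O6 to N7: O6-H6 breaks and N7-H6 forms. The nitrogen that takes H6 is the one with the methyl group. N7-C3 drops to a single bond. On the acid's side, O2-C4 drops to a single bond and C4-O6 rises to a double bond. O6 becomes the carbonyl oxygen of the product, and O2 the oxygen between C4 and C3. In the product, C3 carries O2, N7 and, by a double bond, the nitrogen with the para-tolyl group.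

The zero of every barrier is the separated molecules; every barrier here is an electronic energy at B3LYP-D3(BJ)/def2-SVP; a solvent model enters by single points alone, on the geometries optimised in the gas phase. This step's barrier is 5.7 kcal/mol in a conductor-like polarizable continuum model of acetonitrile and 6.5 kcal/mol in the SMD (solvation model based on density) continuum model of acetonitrile: the change of model shifts the barrier by +0.8 kcal/mol. Across the 69 steps counted in this class, the barrier shifts by a median of +0.8 kcal/mol, in eight of ten steps by +0.5 kcal/mol to +1.2 kcal/mol; this step is one of the counted; it lies within that span. When a further step of the class is taken up, add 0.8 kcal/mol to its barrier in the conductor-like model of acetonitrile to estimate the one in the SMD model of acetonitrile, in most cases within 0.4 kcal/mol, the span's greatest distance from the median; the margin tells how well the one model's barrier can stand in for the other's, nothing on either model's accuracy. For the step at hand, 5.7 kcal/mol plus 0.8 kcal/mol gives 6.5 kcal/mol, the very value computed in the SMD model of acetonitrile, to the tenth; without the 0.8 kcal/mol of the rule the gap is 0.8 kcal/mol.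

How often such an estimate holds was counted on some computed cases of the class; for further cases it may hold less often.

On the same geometries the more reliable ωB97M-V/def2-TZVP puts this step's gas-phase barrier 6.9 kcal/mol higher than B3LYP-D3(BJ)/def2-SVP does.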